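`Br[c:3]1o[cH:9][cH:2][cH:4]1.C1CC1[CH:1]=[O:7]`

The ring in which the bonds change has six atoms: C3, C4, C2 and C9 from one molecule, C1 and O7 from the other, and the approach is endo. The furan here is `Br[c:3]1o[cH:9][cH:2][cH:4]1`, with a bromine on C3. Its five-membered ring holds one oxygen and four carbons. C3 and C9 are the two carbons joined to that oxygen, and C4 and C2 lie between them on the carbon side of the ring. As drawn, the double bonds sit between C3 and C4 and between C2 and C9. C2, C4 and C9 each carry a hydrogen. The other molecule is `C1CC1[CH:1]=[O:7]`, cyclopropanecarbaldehyde: C1 is the aldehyde carbon, double-bonded to O7, and it carries one hydrogen and a cyclopropyl group.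

The two ends of the furan's four-carbon stretch, C3 and C9, pick up the two ends of the aldehyde's carbon-oxygen double bond. C9-C1 forms, a new carbon-carbon bond, and C3-O7 forms, a new carbon-oxygen bond. Inside the six-membered ring, C2-C4 rises to a double bond, C9-C2 drops to a single bond, C4-C3 drops to a single bond, and C1-O7 drops to a single bond.

The product is `Br[C@@:3]12O[C@@H:9]([CH:2]=[CH:4]1)[C@@H:1](C1CC1)[O:7]2`, a bicyclic compound. C3 and C9 are its bridgeheads, and three bridges run between them: the furan's oxygen alone, the two carbons C4 and C2 with their double bond, and the pair O7 and C1. The bromine stays on C3, which now also carries two oxygens and C4. The cyclopropyl group stays on C1, with its three-membered ring intact, and C1 keeps its hydrogen. C9 keeps its hydrogen too. The carbon with the bromine and the carbon with the cyclopropyl group are now linked through O7.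

This reaction's class has a card, which rests on 33 reactions of our own computing; each is, as drawn, a hetero-Diels-Alder reaction of a diene with a heterodienophile, and has a path that joins its two ends; all of them are computed here along the path that takes the endo approach, and pair a furan with an aliphatic aldehyde. The level is ωB97M-V/def2-TZVP//B3LYP-D3(BJ)/def2-SVP in the gas phase, the energies are electronic, and a barrier counts from the separated molecules. The card's median barrier is 26.1 kcal/mol, and eight of ten of its barriers lie between 14.3 kcal/mol and 28.6 kcal/mol. As an estimate for a member left out, the median of the others has a mean absolute error of 4.6 kcal/mol; for 42% of the members it lies within two kcal/mol. Made without this reaction, the estimate is 26.1 kcal/mol. Calculated, the barrier is 27.5 kcal/mol. Among the card's barriers this one lies inside the span that holds eight of ten. The estimate came out 1.4 kcal/mol too low, a miss smaller than the card's mean error of 4.6 kcal/mol. At the saddle point, for C9-C1 eight of ten of the card's reactions have 1.83 Å to 1.95 Å, the card estimates 1.88 Å, and the calculation gives 1.85 Å; for C3-O7 eight of ten of the card's reactions have 1.90 Å to 2.07 Å, the card estimates 1.97 Å, and the calculation gives 2.00 Å. The saddle point is central, judged by how far the bond changes have come.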